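We start with what sits on the reacting atoms in `c1ccc([C:10]([CH:9]=[C:7]=[O:6])=[O:2])cc1.CO[C:4]#[CH:8]>>CO[c:4]1[o:2][c:10](-c2ccccc2)[cH:9][c:7](=[O:6])[cH:8]1`. In `[O:6]=[C:7]=[CH:9][C:10](=[O:2])c1ccccc1` the carbonyl oxygen O2 sits on C10, C10 carries the phenyl ring, and C9 joins C10 to the ketene carbon C7, which bears O6. In `[CH:8]#[C:4]OC` C4 carries the methoxy group and C8 carries the terminal hydrogen. As drawn, from left to right, this step is a [4+2] cycloaddition of an alpha-oxoketene with an alkyne to a 4H-pyran-4-one. The new bonds are O2-C4 and C7-C8. The product `COc1cc(=O)cc(-c2ccccc2)o1` holds a six-membered ring with one ring oxygen.

What would we guess from these drawings alone? The forecaster reasoned that C7 was strongly electrophilic and that C8 was the nucleophilic end. The forecaster expected the push-pull match of electron-rich alkyne and electron-poor ketene to ease the barrier. It reasoned that two strong sigma bonds would form at the expense of two pi bonds. It expected the ring closure to relieve the energy stored in the ketene, and it expected the pyranone ring to add further stabilization.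

Now we turn to the saddle point. The level is ωB97M-V/def2-TZVP//B3LYP-D3(BJ)/def2-SVP in the gas phase and the energies are given in electronic energy, unless something else is named; a barrier is counted from the separated molecules. In the calculation the saddle point stands at a barrier of 9.9 kcal/mol in electronic energy above the separated molecules at ωB97M-V/def2-TZVP//B3LYP-D3(BJ)/def2-SVP in the gas phase. As to the height of the climb, the blind forecast of 15.0 kcal/mol for the barrier in electronic energy above the separated molecules at ωB97M-V/def2-TZVP//B3LYP-D3(BJ)/def2-SVP in the gas phase came out 5.1 kcal/mol too high.

Let us go through the kinds of energy. With zero-point energy included we reach a barrier of 10.8 kcal/mol in electronic energy with zero-point energy above the separated molecules at ωB97M-V/def2-TZVP//B3LYP-D3(BJ)/def2-SVP in the gas phase. Enthalpy gives a barrier of 10.4 kcal/mol in enthalpy above the separated molecules at ωB97M-V/def2-TZVP//B3LYP-D3(BJ)/def2-SVP in the gas phase. Free energy brings a barrier of 23.1 kcal/mol in free energy (harmonic, 1 atm) above the separated molecules at ωB97M-V/def2-TZVP//B3LYP-D3(BJ)/def2-SVP in the gas phase.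

The treatment of low modes after Grimme gives each vibration an entropy between that of a harmonic oscillator and that of a free rotor, the softer the vibration the closer to the rotor, while zero-point energy and enthalpy stay harmonic. With that treatment we write a barrier of 23.8 kcal/mol in free energy (low modes after Grimme, 1 atm) above the separated molecules at ωB97M-V/def2-TZVP//B3LYP-D3(BJ)/def2-SVP in the gas phase. Now the standard state: we have a barrier of 21.2 kcal/mol in free energy (harmonic, 1 M) above the separated molecules at ωB97M-V/def2-TZVP//B3LYP-D3(BJ)/def2-SVP in the gas phase. The low-mode version stands as a barrier of 21.9 kcal/mol in free energy (low modes after Grimme, 1 M) above the separated molecules at ωB97M-V/def2-TZVP//B3LYP-D3(BJ)/def2-SVP in the gas phase.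

So far every count began at the separated molecules. The two partners also form a complex at the reactant end of the path, and that minimum is a starting point of its own. The count from it gives a barrier of 14.4 kcal/mol in electronic energy above the complex of the two partners at ωB97M-V/def2-TZVP//B3LYP-D3(BJ)/def2-SVP in the gas phase. In free energy the same count gives a barrier of 17.6 kcal/mol in free energy (harmonic, 1 atm) above the complex of the two partners at ωB97M-V/def2-TZVP//B3LYP-D3(BJ)/def2-SVP in the gas phase.

How far apart do the two zeros lie? Counted from the complex of the two partners the barrier in electronic energy at B3LYP-D3(BJ)/def2-SVP in the gas phase is 6.5 kcal/mol higher than counted from the separated molecules. Keep basis-set superposition in mind: with a double-zeta basis, partners that sit close use each other's basis functions, so the complex and the saddle point both come out a few kcal/mol too low relative to the separated molecules.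

We come now to where the step leads. We find a reaction energy in electronic energy between the separate, relaxed molecules of the two sides at ωB97M-V/def2-TZVP//B3LYP-D3(BJ)/def2-SVP in the gas phase that comes to -70.8 kcal/mol. The blind forecast of -52.0 kcal/mol for the reaction energy in electronic energy between the separate, relaxed molecules of the two sides at ωB97M-V/def2-TZVP//B3LYP-D3(BJ)/def2-SVP in the gas phase came out 18.8 kcal/mol too high. The two ends show a reaction energy in electronic energy between the minima at the two ends of the path at ωB97M-V/def2-TZVP//B3LYP-D3(BJ)/def2-SVP in the gas phase that comes to -64.3 kcal/mol. The same minima show a reaction energy in electronic energy between the minima at the two ends of the path at B3LYP-D3(BJ)/def2-SVP in the gas phase that comes to -67.8 kcal/mol.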